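The exam question: for the step `CCC(=O)C[N+:4]([B-:6](F)(F)[CH2:9][CH:7]=[CH2:5])=[CH2:2]>>CCC(=O)C[N:4]([B:6](F)F)[CH2:2][CH2:5][CH:7]=[CH2:9]`, what happens between the two ends of the path, and how high is the barrier?

Are the making of C5-C2 and the breaking of C9-B6 one single event, or does one wait for the other?

The step drawn here, read from left to right, is a transfer of the allyl group from boron to the imine carbon within the adduct of an allylborane with an imine, over a ring of six, giving an aminoborane.

In the reactant, B6 carries two fluorines and the three-carbon chain C9, C7, C5, with the double bond between C7 and C5. N4 is bonded to B6, bears a positive formal charge against the negative one on B6, holds a double bond to the methylene carbon C2, and carries the ketone side chain. C5-C2 forms and C9-B6 breaks. In the same step, C7-C9 rises to a double bond, while C5-C7 and N4-C2 each drop to a single bond. At the transition state the reacting atoms form a ring of six, in a boat shape.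

How long are the two bonds at the saddle point? The optimised structure has C5-C2 at 2.13 Å and C9-B6 at 1.89 Å at the transition state. The ends of the path frame these values with a C9-B6 distance of 1.63 Å at the reactant end of the path and a C5-C2 distance of 1.54 Å at the product end of the path.

How far has each bond come? Here, charges are IAO charges and bond orders are Wiberg bond orders in the IAO basis, at B3LYP-D3(BJ)/def2-SVP. C5-C2 has made 43% of its change in bond order at the transition state, and C9-B6 has made 38% of its change in bond order. On average the two forming and breaking bonds stand at 40% of their change in bond order, and the saddle point is central.

Do the two bonds move as one? Along the path C5-C2 and C9-B6 change together, and the path has a single stage.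

What of the neighbouring bonds? The allyl chain shows C7-C9 with a bond order of 1.36 at the transition state and C5-C7 with a bond order of 1.47. On the nitrogen side stand N4-C2 with a bond order of 1.39 and B6-N4 with a bond order of 0.89.

How high is the climb? Unless something else is named, an energy here is an enthalpy at ωB97M-V/def2-TZVP on geometries from B3LYP-D3(BJ)/def2-SVP in the gas phase and a barrier is counted from the reactant at its lowest located minimum. The calculation gives a barrier that comes to 15.1 kcal/mol above the reactant at its lowest located minimum, in enthalpy at ωB97M-V/def2-TZVP//B3LYP-D3(BJ)/def2-SVP in the gas phase.

Where does the step end? It closes with a reaction energy of -24.5 kcal/mol between the reactant and the product, each at its lowest located minimum, in enthalpy at ωB97M-V/def2-TZVP//B3LYP-D3(BJ)/def2-SVP in the gas phase.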